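`C/[N+:5]([O-:8])=[CH:3]/C1CC1.COC(=O)OC[C:7]#[CH:9]`

How high is the barrier of the step below, and on what does the quoted figure depend?

On the nitrone, C3 bears a cyclopropyl group and one hydrogen and is double-bonded to N5, which bears a methyl group and O8. N5 carries the positive formal charge and O8 the negative one. On the alkyne, C7 bears a methylene group joined through oxygen to a methyl carbonate group, and C9 bears one hydrogen. The step as drawn is `C/[N+:5]([O-:8])=[CH:3]/C1CC1.COC(=O)OC[C:7]#[CH:9]>>COC(=O)OC[C:7]1=[CH:9][O:8][N:5](C)[C@@H:3]1C1CC1`. The step drawn here, read from left to right, is a 1,3-dipolar cycloaddition of a nitrone to an alkyne. Two bonds form, C3-C7 and O8-C9. C3-N5 drops to a single bond and C7-C9 drops to a double bond.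

The forecaster reasoned that the carbonate group would withdraw only weakly through the methylene group. It expected no strong matching of donor and acceptor to lower the barrier. The forecaster thought the cyclopropyl group a mild donor that would hinder C3 a little. It also argued that bending the linear triple bond should cost energy. For the overall change, the forecaster reasoned that two pi bonds would be traded for two sigma bonds. It thought the change from alkyne to ring alkene a strong driver.

For all that follows, energies are given in electronic energy at ωB97M-V/def2-TZVP//B3LYP-D3(BJ)/def2-SVP in the gas phase and a barrier is counted from the separated molecules, unless something else is named. The calculation finds an 11.6 kcal/mol barrier in electronic energy above the separated molecules at ωB97M-V/def2-TZVP//B3LYP-D3(BJ)/def2-SVP in the gas phase. The blind forecast of 15.0 kcal/mol for the barrier in electronic energy above the separated molecules at ωB97M-V/def2-TZVP//B3LYP-D3(BJ)/def2-SVP in the gas phase proved 3.4 kcal/mol too high.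

The bare electronic energy is the first of several kinds. The first correction gives a 12.8 kcal/mol barrier in electronic energy with zero-point energy above the separated molecules at ωB97M-V/def2-TZVP//B3LYP-D3(BJ)/def2-SVP in the gas phase. Next in line stands a 12.2 kcal/mol barrier in enthalpy above the separated molecules at ωB97M-V/def2-TZVP//B3LYP-D3(BJ)/def2-SVP in the gas phase. The free-energy count brings a 25.9 kcal/mol barrier in free energy (harmonic, 1 atm) above the separated molecules at ωB97M-V/def2-TZVP//B3LYP-D3(BJ)/def2-SVP in the gas phase.

The treatment of low modes after Grimme places each vibration's entropy between that of a harmonic oscillator and that of a free rotor, the softer vibrations closer to the rotor, while zero-point energy and enthalpy stay harmonic. This treatment gives a 26.7 kcal/mol barrier in free energy (low modes after Grimme, 1 atm) above the separated molecules at ωB97M-V/def2-TZVP//B3LYP-D3(BJ)/def2-SVP in the gas phase. The standard state remains to be changed, and the harmonic treatment then gives a 24.0 kcal/mol barrier in free energy (harmonic, 1 M) above the separated molecules at ωB97M-V/def2-TZVP//B3LYP-D3(BJ)/def2-SVP in the gas phase. The treatment after Grimme then gives a 24.8 kcal/mol barrier in free energy (low modes after Grimme, 1 M) above the separated molecules at ωB97M-V/def2-TZVP//B3LYP-D3(BJ)/def2-SVP in the gas phase.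

The count may also start from the complex that the two partners form. Counted from the complex of the two partners the barrier in electronic energy at B3LYP-D3(BJ)/def2-SVP in the gas phase is 12.3 kcal/mol higher than counted from the separated molecules. Keep basis-set superposition in mind: with a double-zeta basis, partners that sit close use each other's basis functions, so the complex and the saddle point both come out a few kcal/mol too low relative to the separated molecules. From this starting point the calculation reaches a 20.9 kcal/mol barrier in electronic energy above the complex of the two partners at ωB97M-V/def2-TZVP//B3LYP-D3(BJ)/def2-SVP in the gas phase. The free-energy count from the complex comes to a 22.6 kcal/mol barrier in free energy (harmonic, 1 atm) above the complex of the two partners at ωB97M-V/def2-TZVP//B3LYP-D3(BJ)/def2-SVP in the gas phase.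

Where does the step lead? The path ends with a reaction energy that comes to -43.7 kcal/mol in electronic energy between the minima at the two ends of the path at ωB97M-V/def2-TZVP//B3LYP-D3(BJ)/def2-SVP in the gas phase. Next comes a reaction energy that comes to -41.3 kcal/mol in electronic energy between the minima at the two ends of the path at B3LYP-D3(BJ)/def2-SVP in the gas phase. The two sides show a reaction energy that comes to -53.0 kcal/mol in electronic energy between the separate, relaxed molecules of the two sides at ωB97M-V/def2-TZVP//B3LYP-D3(BJ)/def2-SVP in the gas phase. The blind forecast of -40.0 kcal/mol for the reaction energy in electronic energy between the separate, relaxed molecules of the two sides at ωB97M-V/def2-TZVP//B3LYP-D3(BJ)/def2-SVP in the gas phase proved 13.0 kcal/mol too high.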